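`C[C:5](C)=[S+:1][O-:3].COC[C:6](C(=O)OC)=[CH2:2]`

Two methyl groups sit on C5 of `C[C:5](C)=[S+:1][O-:3]`, the carbon doubly bonded to S1, and S1 carries O3, with a formal positive charge on S1 and a formal negative charge on O3. In `COC[C:6](C(=O)OC)=[CH2:2]`, C6 bears a methoxymethyl group and a methoxycarbonyl group, while its double-bond partner C2 is an unsubstituted methylene end. The step as drawn is `C[C:5](C)=[S+:1][O-:3].COC[C:6](C(=O)OC)=[CH2:2]>>COC[C@:6]1(C(=O)OC)[C:5](C)(C)[S:1][O:3][CH2:2]1`. As drawn, from left to right, this step is a 1,3-dipolar cycloaddition of a sulfine (a thiocarbonyl oxide) to an alkene.

On the product side stands `COC[C@:6]1(C(=O)OC)[C:5](C)(C)[S:1][O:3][CH2:2]1`, a neutral molecule with a saturated five-membered ring made up of C6, C5, S1, O3 and C2. Two bonds form: C5-C6 is a new bond between the carbon of the sulfine and the substituted alkene carbon, and O3-C2 is a new bond between the oxygen and the methylene end. No bond is gone outright. C5-S1 drops to a single bond. C6-C2 drops to a single bond. S1 now has no formal charge, and neither has O3. C6 is drawn as a stereocentre with one configuration; C5, with its two identical methyl groups, is none.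

The energies are electronic, in the gas phase; by reaction energy is meant the difference between the separate, relaxed molecules of the two sides; the two levels differ in how the energy is computed, not in the structures: the geometries are those of B3LYP-D3(BJ)/def2-SVP. For this step the calculation gives a reaction energy of -23.8 kcal/mol at B3LYP/def2-SVP and of -35.9 kcal/mol at B3LYP-D3(BJ)/def2-SVP; that is a shift of -12.1 kcal/mol. For this class (512 counted steps), the shift has a median of -9.6 kcal/mol, eight of ten from -11.6 kcal/mol to -7.4 kcal/mol; this step is among those counted and lies under that span. As to a further step of the class, the estimate of the reaction energy at B3LYP-D3(BJ)/def2-SVP is the value at B3LYP/def2-SVP less 9.6 kcal/mol, give or take 2.2 kcal/mol, as far as that span reaches from the median; the margin tells how well the one level can stand in for the other in this class, not how accurate either is. Worked on this step, -23.8 kcal/mol less 9.6 kcal/mol makes -33.4 kcal/mol; at B3LYP-D3(BJ)/def2-SVP the calculation gives -35.9 kcal/mol, 2.5 kcal/mol away, outside the margin. The def2-SVP basis is too small for the bonds of oxidised sulfur. This step's reaction energy is better taken from ωB97M-V/def2-TZVP, which on the same geometries gives -28.8 kcal/mol.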